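`CC(C)[c:1]1[cH:7]cc[c:2]([O:10][CH2:11][CH:9]=[CH2:5])[cH:6]1`

In the reactant, the isopropyl group sits on ring carbon C1 and the allyl ether oxygen O10 on ring carbon C2. Between these two carbons lies C6, which carries one hydrogen. At the far end of the chain, O10 is joined to the methylene carbon C11, then comes C9, and C5 is the terminal alkene carbon. The step as drawn is `CC(C)[c:1]1[cH:7]cc[c:2]([O:10][CH2:11][CH:9]=[CH2:5])[cH:6]1>>CC(C)[C:1]1=[CH:7]C=C[C:2](=[O:10])[C@H:6]1[CH2:5][CH:9]=[CH2:11]`.

As drawn, from left to right, this step is a Claisen-type [3,3]-sigmatropic rearrangement of an allyl vinyl or allyl aryl ether, sulfide or amine.

The drawing fixes the bookkeeping: C6-C5 forms and O10-C11 breaks. C2-O10 rises to a double bond, giving a carbonyl at C2, and C11-C9 rises to a double bond while C9-C5 drops to a single bond. In the ring, C7-C1 rises to a double bond, and C1-C6 and C6-C2 drop to single bonds. C6 ends up tetrahedral, bearing its hydrogen and the allyl chain. The saddle point treated here is a boat: O10, C11, C9, C5, C6 and C2 lie roughly as in the boat form of cyclohexane, not as in its chair form.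

The forecaster reasoned that a boat should lie above a chair arrangement. It expected eclipsing along the bonds that form and break. It also expected the allyl fragment to lie directly over the ring. For the two ends of the path, one would expect the loss of the benzene ring to cost a great deal. That cost should be partly repaid by the new carbon-oxygen double bond. The forecaster mistakenly expected the exchange of a carbon-oxygen bond for a carbon-carbon bond to repay some more, though such single bonds are typically about equally strong. The forecaster concluded that the product should lie above the reactant.

One saddle point can be quoted as several barriers, each correct for its own kind of energy. Unless something else is named, barriers are counted from the reactant at its lowest located minimum and given in electronic energy, in the gas phase, at ωB97M-V/def2-TZVP//B3LYP-D3(BJ)/def2-SVP. The calculation finds a barrier of 44.6 kcal/mol at ωB97M-V/def2-TZVP//B3LYP-D3(BJ)/def2-SVP in the gas phase, in electronic energy, above the reactant at its lowest located minimum. The blind forecast of 37.0 kcal/mol for the barrier in electronic energy above the reactant at its lowest located minimum at ωB97M-V/def2-TZVP//B3LYP-D3(BJ)/def2-SVP in the gas phase proved 7.6 kcal/mol too low.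

Vibrations enter next, giving a barrier of 43.0 kcal/mol at ωB97M-V/def2-TZVP//B3LYP-D3(BJ)/def2-SVP in the gas phase, in electronic energy with zero-point energy, above the reactant at its lowest located minimum. Thermal terms then yield a barrier of 42.7 kcal/mol at ωB97M-V/def2-TZVP//B3LYP-D3(BJ)/def2-SVP in the gas phase, in enthalpy, above the reactant at its lowest located minimum.

The free energy of activation is the difference in Gibbs free energy between the transition state and the reactant, the quantity that enters the rate constant in transition-state theory.

For this saddle point the calculation has a barrier of 44.2 kcal/mol at ωB97M-V/def2-TZVP//B3LYP-D3(BJ)/def2-SVP in the gas phase, in free energy (harmonic, 1 atm), above the reactant at its lowest located minimum. Reworking the low modes gives a barrier of 43.7 kcal/mol at ωB97M-V/def2-TZVP//B3LYP-D3(BJ)/def2-SVP in the gas phase, in free energy (low modes after Grimme, 1 atm), above the reactant at its lowest located minimum. The standard state is the last setting, and it gives a barrier of 44.2 kcal/mol at ωB97M-V/def2-TZVP//B3LYP-D3(BJ)/def2-SVP in the gas phase, in free energy (harmonic, 1 M), above the reactant at its lowest located minimum. With the reworked low modes it gives a barrier of 43.7 kcal/mol at ωB97M-V/def2-TZVP//B3LYP-D3(BJ)/def2-SVP in the gas phase, in free energy (low modes after Grimme, 1 M), above the reactant at its lowest located minimum.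

There remains the place where the step leads. The path ends with an 8.9 kcal/mol reaction energy at ωB97M-V/def2-TZVP//B3LYP-D3(BJ)/def2-SVP in the gas phase, in electronic energy, between the minima at the two ends of the path. The geometry method has a 10.5 kcal/mol reaction energy at B3LYP-D3(BJ)/def2-SVP in the gas phase, in electronic energy, between the minima at the two ends of the path. Beside these stands an 8.3 kcal/mol reaction energy at ωB97M-V/def2-TZVP//B3LYP-D3(BJ)/def2-SVP in the gas phase, in electronic energy, between the reactant and the product, each at its lowest located minimum. The blind forecast of 4.0 kcal/mol for the reaction energy in electronic energy between the reactant and the product, each at its lowest located minimum at ωB97M-V/def2-TZVP//B3LYP-D3(BJ)/def2-SVP in the gas phase proved 4.3 kcal/mol too low.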